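In the open-chain reactant `[H]/N=[CH:5]/[C:7](N)(C=O)[C-:3]=[NH2+:6]`, C7 is a quaternary carbon: it bears an amino group, a formyl group, the imine carbon C5 and C3. C5 carries one hydrogen and a double bond to an imine nitrogen with a hydrogen of its own, and C3 is bonded to nothing but C7 and N6. The step as drawn is `[H]/N=[CH:5]/[C:7](N)(C=O)[C-:3]=[NH2+:6]>>[H]/N=[CH:5]/[C:3]([NH2:6])=[C:7](\N)C=O`.

A carbon-carbon bond forms, a carbon-carbon bond breaks, a carbon-carbon single bond becomes a double bond and a carbon-nitrogen double bond becomes a single bond: this pattern the step shares with the other members of its class, steps that start from one molecule, all from a public data set, all recomputed alike. Of a structure only the changing bonds, and which of them have an atom in common, decide on membership; 10 non-hydrogen atoms is the largest member's size.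

The reactant has two formal charges on adjacent atoms: C3 carries the negative one, and N6, with its two hydrogens, carries the positive one. The molecule as a whole is neutral. C5 shifts with its imine group from C7 to the adjacent C3. C3-C5 forms and C7-C5 breaks in the same step; C3-N6 drops to a single bond, and C3-C7 rises to a double bond. At the saddle point C3, C5 and C7 form a ring of three atoms, and N6 lies outside it. The product `[H]/N=[CH:5]/[C:3]([NH2:6])=[C:7](\N)C=O` has no formal charges: C3 now bears an amino group and the imine carbon C5, and a new double bond joins it to C7, the carbon with the amino and formyl groups.

Geometries from B3LYP-D3(BJ)/def2-SVP; on them electronic energies in the gas phase, barriers from the minimum at the reactant end of the path. The barrier of this step: 19.3 kcal/mol at M06-2X/def2-TZVP; 21.2 kcal/mol at ωB97M-V/def2-TZVP; the move, +1.9 kcal/mol. Among the 137 steps of its class computed alike the median move is +2.1 kcal/mol; between +1.2 kcal/mol and +2.8 kcal/mol lie eight of ten: this step lies inside that span. For a next step computed alike expect the barrier at ωB97M-V/def2-TZVP within 0.9 kcal/mol of its barrier at M06-2X/def2-TZVP plus the class's median: it held in eight of ten or more of these steps. If nothing is added, this step's barrier at M06-2X/def2-TZVP is 1.9 kcal/mol off the one at ωB97M-V/def2-TZVP; adding the median gives 21.4 kcal/mol and leaves 0.2 kcal/mol: within the allowance. The 137 steps counted include this step.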